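Which bonds have to be made and broken in the step `CCC(=O)[C:9]1=[CH:4][CH2:3][C:6](=O)[O:5][C@@H:8]1C>>CCC(=O)/[C:9]([CH:4]=[CH2:3])=[CH:8]\C.O=[C:6]=[O:5]`, and what stands at the atoms that react? The step drawn here, read from left to right, is a retro-hetero-Diels-Alder loss of carbon dioxide from a 3,6-dihydro-2-pyranone to a diene. Two bonds have to break, C3-C6 and C8-O5, and no bond forms between atoms that are unjoined in the reactant. The reactant is a six-membered ring of C9, C4, C3, C6, O5 and C8, with a double bond between C9 and C4. C6 is the carbonyl carbon of the ring ester: it bears a doubly bonded oxygen outside the ring and a single bond to O5. C3 is a methylene carbon between C4 and C6, and C4 carries one hydrogen. C9 carries a propanoyl group, whose ketone carbonyl carbon is bonded directly to the ring. C8 is a stereocentre as drawn and carries one hydrogen and a methyl group. In the diene, C3-C4 rises to a double bond, C9-C8 rises to a double bond and C4-C9 drops to a single bond. In the carbon dioxide, O5-C6 rises to a double bond. As its zero a barrier has the reactant at its lowest located minimum; every structure stays as optimised in the gas phase; a solvent model changes the energy alone; the barriers told here are electronic energies, all at B3LYP-D3(BJ)/def2-SVP. This step has a barrier of 37.9 kcal/mol in a conductor-like polarizable continuum model of acetonitrile and one of 38.0 kcal/mol in the SMD (solvation model based on density) continuum model of acetonitrile; that makes a shift of +0.1 kcal/mol. Taking the 493 counted steps of the class together, this change of model moves the barrier by +0.7 kcal/mol in the median; +0.3 kcal/mol to +1.1 kcal/mol covers eight of ten steps; this step is one of the counted; it lies below that span. If a further step of this class is in question, to get the barrier in the SMD model of acetonitrile, add 0.7 kcal/mol to the one in the conductor-like model of acetonitrile; the margin on that is 0.4 kcal/mol, the farthest that the span runs from its median; what the margin covers is the shift's spread among the counted steps, not a model's error; with 0.4 kcal/mol of margin on 0.7 kcal/mol, eight cases of ten share the sign of the shift, while its size runs from +0.3 kcal/mol to +1.1 kcal/mol. For the step at hand, 37.9 kcal/mol plus 0.7 kcal/mol gives 38.6 kcal/mol, beside 38.0 kcal/mol computed in the SMD model of acetonitrile; the two lie 0.6 kcal/mol apart, outside the margin; without the 0.7 kcal/mol of the rule the gap is 0.1 kcal/mol, the smaller of the two: here the 0.7 kcal/mol takes the estimate further off.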